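Which bonds have to be made and broken in `C[C:4]#[N+:1][N-:8]/[C:7](C)=[N:9]/c1ccc(F)cc1>>C[c:4]1[n:1][n:8][c:7](C)[n:9]1-c1ccc(F)cc1`?

As drawn, from left to right, this step is a ring closure of an N-imidoyl nitrile imine to a 4H-1,2,4-triazole.

One bond has to be made, C4-N9, and none has to be broken.

What do the atoms carry in the reactant? The open chain runs from C4 through N1 and N8 to C7 and ends at N9. C4 bears a methyl group and is drawn with a triple bond to N1, which carries the formal positive charge. N8 carries the formal negative charge. C7 bears the second methyl group and is drawn with a double bond to N9. N9 bears a phenyl ring with fluorine para to the nitrogen.

What becomes of the drawn bonds? C7-N9 drops to a single bond. N8-C7, single in the reactant, rises to a double bond. C4-N1 drops from a triple to a double bond and is a ring bond in the product.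

What does the product look like? It is a five-membered ring of two carbons and three nitrogens, and it has no formal charges.

Every structure stays as optimised in the gas phase; a solvent model changes the energy alone; barriers are told in electronic energy, at B3LYP-D3(BJ)/def2-SVP; each barrier stands above the reactant at its lowest located minimum.

This step's barrier stands at 5.2 kcal/mol in the gas phase and at 6.0 kcal/mol in a conductor-like polarizable continuum model of acetonitrile; that makes a shift of +0.8 kcal/mol.

With 44 steps of this class counted, a median shift of +0.9 kcal/mol is found, and a span of +0.3 kcal/mol to +1.4 kcal/mol for eight of ten; this step, itself counted, lies within that span.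

When a further step of the class is taken up, the estimate of the barrier in the conductor-like model of acetonitrile is the value in the gas phase plus 0.9 kcal/mol, in most cases within 0.6 kcal/mol, the span's greatest distance from the median; such a margin leaves the continuum model's own error aside; with 0.6 kcal/mol of margin on 0.9 kcal/mol, eight cases of ten share the sign of the shift, while its size runs from +0.3 kcal/mol to +1.4 kcal/mol.

This step's barrier by the rule is 5.2 kcal/mol plus 0.9 kcal/mol, which is 6.1 kcal/mol; in the conductor-like model of acetonitrile the calculation finds 6.0 kcal/mol, so that 0.1 kcal/mol lies between the two, inside the margin; without the 0.9 kcal/mol of the rule the gap is 0.8 kcal/mol.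

How often such an estimate holds was counted on some computed cases of the class; for further cases it may hold less often.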